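`[CH:2]#[N+:5][S-:6].C[C:9](C)=[CH:7]OC(F)(F)F`

One position changes in this series: the group on C2. Four groups are tried there: hydrogen, methyl, cyanomethyl and difluoromethyl. As a synthetic chemist I start with the drawings and ask what that one swap touches.

The hydrogen member is drawn as `[CH:2]#[N+:5][S-:6].C[C:9](C)=[CH:7]OC(F)(F)F>>C[C:9]1(C)[S:6][N:5]=[CH:2][C@@H:7]1OC(F)(F)F`. The three-atom unit `[CH:2]#[N+:5][S-:6]` is a chain of carbon, nitrogen and sulfur, with a positive charge drawn on N5 and a negative charge on S6. Its partner is the alkene `C[C:9](C)=[CH:7]OC(F)(F)F`, with the trifluoromethoxy group on C7 and two methyl groups on C9. In the same step C2-C7 forms and S6-C9 forms. C7-C9 drops to a single bond, and C2-N5 goes from a triple bond to a double bond as drawn. The product `C[C:9]1(C)[S:6][N:5]=[CH:2][C@@H:7]1OC(F)(F)F` is a five-membered ring with sulfur and nitrogen next to each other. The alkene is identical in all four members, and the ring closes through the same atoms each time. In every product C9 keeps its two methyl groups, and C7 keeps the trifluoromethoxy group.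

The change sits right on a reacting atom. The varied group hangs on C2, the carbon that takes up the new bond to C7, and it stands two bonds away from S6. The methyl member brings `C[C:2]#[N+:5][S-:6]`, the cyanomethyl member `N#CC[C:2]#[N+:5][S-:6]` and the difluoromethyl member `FC(F)[C:2]#[N+:5][S-:6]`. As drawn, the four fall into two pairs. In the hydrogen and methyl members the group on C2 holds nothing beyond carbon and hydrogen. In the cyanomethyl and difluoromethyl members a carbon stands on C2 that bears a cyano group or two fluorine atoms.

The open questions are plain ones. How high is the climb for each member? Do the two pairs stay apart in that climb? And what else changes from member to member alongside it?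

For the energies below, the level is ωB97M-V/def2-TZVP//B3LYP-D3(BJ)/def2-SVP in the gas phase and the energies are given in electronic energy, unless something else is named; a barrier is counted from the separated molecules. For this ring closure, in rising order of the barrier in electronic energy above the separated molecules at ωB97M-V/def2-TZVP//B3LYP-D3(BJ)/def2-SVP in the gas phase: the cyanomethyl member, 8.9 kcal/mol, and the difluoromethyl member, 9.7 kcal/mol, about the same; the methyl member, 12.7 kcal/mol, and the hydrogen member, 13.2 kcal/mol, about the same. The spread comes out as a range of 4.3 kcal/mol between the lowest and the highest value of the barrier in electronic energy above the separated molecules at ωB97M-V/def2-TZVP//B3LYP-D3(BJ)/def2-SVP in the gas phase in the series. Beside it stands a range of 4.5 kcal/mol between the lowest and the highest value of the barrier in electronic energy above the separated molecules at B3LYP-D3(BJ)/def2-SVP in the gas phase in the series.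

Now the geometry at the transition state, and the charges that go with it. For these, charges are IAO charges and bond orders are Wiberg bond orders in the IAO basis, at B3LYP-D3(BJ)/def2-SVP. The transition state is early in all four members. Which distance changes from member to member, the one at the varied group or the one at the far end of the chain? Take the sulfur end: in rising order of the length of S6-C9 at the transition state: the methyl member, 2.78 Å; the cyanomethyl member, 2.90 Å, and the hydrogen member, 2.90 Å, and the difluoromethyl member, 2.92 Å, about the same. At the other new bond, the calculation has C2-C7 measuring 2.17 Å at the transition state of the hydrogen member and C2-C7 measuring 2.19 Å at the transition state of the methyl member. The other pair comes out with C2-C7 measuring 2.19 Å at the transition state of the cyanomethyl member and C2-C7 measuring 2.16 Å at the transition state of the difluoromethyl member.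

C2 carries the varied group. The next thing to read is the charge on that atom. For the hydrogen and methyl pair, the optimised structures carry -0.04 e on C2 at the transition state of the hydrogen member and 0.14 e on C2 at the transition state of the methyl member. The other pair shows 0.12 e on C2 at the transition state of the cyanomethyl member and 0.07 e on C2 at the transition state of the difluoromethyl member. Does the charge on C2 go along with the barrier here?

Among the four members, in two of the three pairs that differ in both, the lower barrier in electronic energy above the separated molecules at ωB97M-V/def2-TZVP//B3LYP-D3(BJ)/def2-SVP in the gas phase goes with the more positive charge on C2 at the transition state, in the other one with the more negative: the two do not go one way together; in one further pair the barrier differs though that charge does not.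

Now the reaction energies. In rising order of the reaction energy in electronic energy between the separate, relaxed molecules of the two sides at ωB97M-V/def2-TZVP//B3LYP-D3(BJ)/def2-SVP in the gas phase: the difluoromethyl member, -56.8 kcal/mol, and the cyanomethyl member, -56.3 kcal/mol, about the same; the hydrogen member, -49.8 kcal/mol; the methyl member, -48.1 kcal/mol. Does the reaction energy go along with the barrier here?

Among the four members, in every pair that differs in both, the lower barrier in electronic energy above the separated molecules at ωB97M-V/def2-TZVP//B3LYP-D3(BJ)/def2-SVP in the gas phase goes with the lower reaction energy between the separate, relaxed molecules of the two sides.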